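The ring in which the bonds change holds four atoms at the saddle point of `C[NH:9][CH2:1]/[N:4]=[CH:2]\N>>C[NH:9][C@@H:2](N)[N:4]=[CH2:1]`: N9, C1, N4 and C2. Which bonds are these? In the reactant N9, which carries a methyl group, is joined to C1, C1 is joined to N4, and N4 is double-bonded to C2, which bears an amino group. In the product N9 stands on C2, and C1 has become a methylene end on N4. So N9-C2 forms and C1-N9 breaks, while C2-N4 drops to a single bond and C1-N4 rises to a double bond.

Where do the structures of this step come from? The saddle point and the minima on both sides were optimised at B3LYP-D3(BJ)/def2-SVP. Every other level here is a single point on those geometries.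

How high is the barrier at the level of those geometries? For the energies, what follows is electronic energy at B3LYP-D3(BJ)/def2-SVP in the gas phase wherever nothing else is named, with each barrier counted from the minimum at the reactant end of the path. The step faces a 67.4 kcal/mol barrier in electronic energy above the minimum at the reactant end of the path at B3LYP-D3(BJ)/def2-SVP in the gas phase.

What does B3LYP/def2-SVP give for this saddle point? Its single points return a 68.1 kcal/mol barrier in electronic energy above the minimum at the reactant end of the path at B3LYP/def2-SVP//B3LYP-D3(BJ)/def2-SVP in the gas phase.

And M06-2X/def2-TZVP? The calculation there comes to a 65.6 kcal/mol barrier in electronic energy above the minimum at the reactant end of the path at M06-2X/def2-TZVP//B3LYP-D3(BJ)/def2-SVP in the gas phase.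

What separates the two ends of the path? The optimised minima carry a 13.8 kcal/mol reaction energy in electronic energy between the minima at the two ends of the path at B3LYP-D3(BJ)/def2-SVP in the gas phase. Single points on them give a 14.2 kcal/mol reaction energy in electronic energy between the minima at the two ends of the path at B3LYP/def2-SVP//B3LYP-D3(BJ)/def2-SVP in the gas phase. Next comes an 11.8 kcal/mol reaction energy in electronic energy between the minima at the two ends of the path at M06-2X/def2-TZVP//B3LYP-D3(BJ)/def2-SVP in the gas phase.

How far does each single-point barrier lie from the number at the level of the geometries? Taking the levels in the order used so far, set against B3LYP-D3(BJ)/def2-SVP, B3LYP/def2-SVP//B3LYP-D3(BJ)/def2-SVP moves the barrier, counted from the minimum at the reactant end of the path, by 0.7 kcal/mol, which counts as about the same, both in electronic energy in the gas phase. For the remaining level, set against B3LYP-D3(BJ)/def2-SVP, M06-2X/def2-TZVP//B3LYP-D3(BJ)/def2-SVP lowers the barrier, counted from the minimum at the reactant end of the path, by 1.8 kcal/mol, both in electronic energy in the gas phase.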